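Question: in the step `O=[C:2]=[CH:3]/[CH:8]=[C:7](/c1ccc(C(F)(F)F)cc1)[CH:9]=[CH2:6]>>O=[C:2]1[CH2:6][CH:9]=[C:7](c2ccc(C(F)(F)F)cc2)[CH:8]=[CH:3]1`, what sits at the reacting atoms, and which bonds change between which labelled atoms? In `O=[C:2]=[CH:3]/[CH:8]=[C:7](/c1ccc(C(F)(F)F)cc1)[CH:9]=[CH2:6]` the oxygen sits on C2, the carbon of the ketene group, and C3 next to it bears one hydrogen; C6 is the methylene end of a vinyl group, and C9 next to it bears one hydrogen. The link from C3 to C9 runs through C8, with one hydrogen, and C7, which carries a phenyl ring with a trifluoromethyl group para to C7. The product is `O=[C:2]1[CH2:6][CH:9]=[C:7](c2ccc(C(F)(F)F)cc2)[CH:8]=[CH:3]1`. As drawn, from left to right, this step is a six-electron ring closure of a dienylketene to a cyclohexa-2,4-dienone. The reactant is an open chain of six carbon atoms, and its two ends are C2 and C6. C2-C6 forms. The product's ring holds six carbon atoms. C2-C3 drops to a single bond, and C3-C8 rises to a double bond. C8-C7 drops to a single bond, and C7-C9 rises to a double bond. C9-C6 drops to a single bond. In the product C2 is a ketone carbon with C3 and C6 as its ring neighbours. C6, with its two hydrogens, lies between that ketone carbon and C9. Barriers are heights above the minimum at the reactant end of the path; the level is B3LYP-D3(BJ)/def2-SVP throughout, and the kind of energy is electronic; every structure stays as optimised in the gas phase; a solvent model changes the energy alone. For this step a barrier of 6.9 kcal/mol in the gas phase stands beside one of 6.4 kcal/mol in a conductor-like polarizable continuum model of acetonitrile: a change of -0.5 kcal/mol. With 67 steps of this class counted, this change of medium moves the barrier by -0.4 kcal/mol in the median; -0.5 kcal/mol to -0.1 kcal/mol covers eight of ten steps; this step, itself counted, lies at the lower edge of that span. As for a further step of this class, its barrier in the gas phase less 0.4 kcal/mol stands for the one in the conductor-like model of acetonitrile; the margin that goes with the estimate is 0.3 kcal/mol, the farthest that the span runs from its median; no error of a continuum model is in that margin, only the spread of the shift; more than half of the median shift is margin here (0.3 kcal/mol of 0.4 kcal/mol): the direction carries to a further step, the size much less so. Worked through for this step, 6.9 kcal/mol less 0.4 kcal/mol equals 6.5 kcal/mol, beside 6.4 kcal/mol computed in the conductor-like model of acetonitrile, so that 0.1 kcal/mol lies between the two, inside the margin; the barrier in the gas phase, left as it is, lies 0.5 kcal/mol from the value computed in the conductor-like model of acetonitrile.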